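`CC/[CH:8]=[CH:3]/[CH:9]=[CH2:7].N#C[C:4]#[CH:6]>>CC[C@@H:8]1[CH:3]=[CH:9][CH2:7][CH:6]=[C:4]1C#N`

`Cl/[CH:8]=[CH:3]/[CH:9]=[CH2:7].N#C[C:4]#[CH:6]>>N#C[C:4]1=[CH:6][CH2:7][CH:9]=[CH:3][C@H:8]1Cl`

As drawn, from left to right, either reaction is a Diels-Alder reaction with an alkyne as the dienophile.

One group is swapped between the two structures: the ethyl member has an ethyl group on C8, and the chloro member has a chlorine atom on that same carbon. C8 is an end of the diene and a reacting atom, so the swapped group sits directly on a carbon that gains a new bond. The rest of the diene is the same in both: a chain of four carbons, C8, C3, C9 and C7, with two double bonds joined by a single bond, and C7 as a bare methylene end. The partner is also the same in both, a small alkyne with a cyano group on C4 and a hydrogen on C6. Two new bonds form, C7-C6 and C8-C4, and no bond breaks outright. C3-C8 and C7-C9 drop to single bonds, C9-C3 rises to a double bond, and C6-C4 drops from a triple to a double bond. Each product is a six-membered carbon ring. C7 is now a ring methylene, and the cyano group on C4 stands next to C8, which keeps its ethyl group or its chlorine atom, along with its one hydrogen, and is now a drawn stereocentre.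

The level B3LYP-D3(BJ)/def2-SVP and the gas phase apply to every barrier here; a gap is called only where it is larger than 1.0 kcal/mol; both kinds of energy rest on the geometries computed at B3LYP-D3(BJ)/def2-SVP, and the harmonic frequencies are computed there too; the zero of both barriers is the separated molecules; the free energies are for 298.15 K, each molecule taken as an ideal gas at 1 atm; from two separated molecules a barrier in free energy also counts the free motion that is lost when the two move as one at the saddle point, which the electronic energy leaves out.

In electronic energy the calculation gives 10.2 kcal/mol for the ethyl member and 12.7 kcal/mol for the chloro member, a gap of 2.5 kcal/mol with the ethyl member as the lower.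

In free energy, the ethyl member has a barrier of 22.4 kcal/mol and the chloro member one of 25.0 kcal/mol, a gap of 2.6 kcal/mol with the ethyl member as the lower.

From electronic energy to free energy the ethyl member's barrier moves by +12.2 kcal/mol and the chloro member's by +12.3 kcal/mol; the chloro member's barrier less the ethyl member's makes a gap of +2.5 kcal/mol before the change and of +2.6 kcal/mol after, a move of 0.1 kcal/mol.

With 215 pairs of 239 reactions of this class counted, barriers move by 12.5 kcal/mol in the median, gaps by 0.4 kcal/mol, each taken without its sign; in eight of ten pairs the gap moves by 0.7 kcal/mol at most; the order that is called in electronic energy, in 138 pairs, stands in free energy in 126, is turned round in none and is too close to call in 12; this pair is one of those counted.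

When a further pair of the class is taken up, the gap in electronic energy carries over to free energy as it is, within 0.7 kcal/mol in eight cases of ten; the barriers themselves move at least twice as far: 12.5 kcal/mol in the median against 0.4 kcal/mol; what is counted is what the change of the kind of energy does to a pair's gap, not the error of the harmonic treatment.

Here the gap moves by 0.1 kcal/mol, which is within the allowance of 0.7 kcal/mol; the pair's order holds: the ethyl member has the lower barrier in electronic energy and in free energy.

How often such an estimate holds was counted on some computed cases of the class; for further cases it may hold less often.

On the same geometries the more reliable ωB97M-V/def2-TZVP gives electronic barriers of 18.4 kcal/mol for the ethyl member and 20.4 kcal/mol for the chloro member.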